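Three carbon-nitrogen double bonds and one amino group sit on or next to the reacting atoms of the step `[H]/N=C\[C:1](=[N:9]/[H])[CH:7](/[C:2](C)=N/[H])[NH2:6]>>[H]/N=C\[C:1]([NH2:9])(/[C:2](C)=N/[H])/[CH:7]=[N:6]/[H]`. Steps of two public data sets, computed anew, with the same pattern of forming, breaking and order-changing bonds between the same elements make up its class. The reactant is an open chain with no ring and no formal charge. The chain branches at C7, which carries one hydrogen, the amino nitrogen N6, and the two imine carbons C1 and C2. N6 bears two hydrogens, and H6 is one of them. C1 is doubly bonded to N9, which bears one hydrogen; the remaining neighbour of C1 is a carbon with one hydrogen of its own, doubly bonded to a nitrogen that also bears one hydrogen. That unit stays outside the reacting atoms. C2 carries a methyl group and is doubly bonded to a further nitrogen with one hydrogen. Neither the methyl group nor this nitrogen belongs to the reacting atoms. C1 and C2 are both attached to C7 and share no bond with each other in the reactant, and N6 and N9 are linked through C7 and C1. Two bonds form in this step: C1-C2 and N9-H6. Two bonds break: C7-C2 and N6-H6. C7-N6 rises to a double bond, and C1-N9 drops to a single bond. C1 and C7 stay joined throughout. The product, an isomer of the reactant, has C1 as a carbon with four non-hydrogen neighbours: N9, now an amino nitrogen with the former H6 among its two hydrogens, C2, C7 and the unchanged carbon of the original imine unit. C7 is now an imine carbon, and N6 keeps one hydrogen. At the saddle point the reacting atoms form a ring of six atoms: C1, C2, C7, N6, H6 and N9. Barriers from the minimum at the reactant end of the path, in electronic energy, in the gas phase, on geometries optimised at B3LYP-D3(BJ)/def2-SVP. This step's barrier is 55.1 kcal/mol at M06-2X/def2-TZVP and 55.7 kcal/mol at ωB97M-V/def2-TZVP: it moves by +0.6 kcal/mol. Eight of ten of the 42 steps of its class computed alike show a move between -0.6 kcal/mol and +1.6 kcal/mol, with a median of +0.7 kcal/mol: this step lies inside that span. For a next step of this class computed alike: add the class's median to the barrier at M06-2X/def2-TZVP and allow for 1.3 kcal/mol: in eight of ten or more of these steps the sum lay that near the barrier at ωB97M-V/def2-TZVP. For this step too the sum came within the allowance: 55.8 kcal/mol, 0.1 kcal/mol from its barrier at ωB97M-V/def2-TZVP; with nothing added the two barriers lie 0.6 kcal/mol apart; this step is one of the 42 steps counted.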